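Let us put the two reactants side by side on the board: the 2-furyl member, `O=[c:9]1[o:7][n:3][c:2](-[c:4]2ccco2)[o:8]1`, and the 4-methoxyphenyl member, `COc1cc[c:4](-[c:2]2[n:3][o:7][c:9](=O)[o:8]2)cc1`. Each is a five-membered ring running C2, N3, O7, C9, O8, with a carbonyl oxygen on C9 and the varied group on C2. That group is attached through C4, and C4 is itself a reacting atom: C4-C2 breaks and C4-N3 forms. N3-O7 and C9-O8 break in the same step, carbon dioxide leaves, and C2 stays with N3 and O8 in the isocyanate. The one change therefore sits directly on an atom that loses one bond and gains another. In the 2-furyl group, C4 has the ring oxygen right beside it. In the 4-methoxyphenyl group, the methoxy group stands para to C4, across a benzene ring.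

What would we say from the drawings alone? The forecaster pictured C4 bridging C2 and N3 at the transition state. It thought that N3 would be short of electrons while its bond to O7 stretched. The barrier should then depend on how well the migrating group could give electron density to that bridge. The forecaster judged that the ring oxygen beside C4 would support positive character there more directly than the distant para methoxy group could. It reasoned that the two groups would still be donors of similar strength. The forecaster concluded that the 2-furyl member would have the lower barrier and guessed a figure for the gap.

Our energies follow one convention: barriers are counted from the reactant at its lowest located minimum; unless something else is named they are given in electronic energy, in the gas phase, at ωB97M-V/def2-TZVP//B3LYP-D3(BJ)/def2-SVP. On the order of the two members: the blind forecast that the 2-furyl member would have the lower barrier holds: the barrier in electronic energy above the reactant at its lowest located minimum at ωB97M-V/def2-TZVP//B3LYP-D3(BJ)/def2-SVP in the gas phase for the 2-furyl member, 43.6 kcal/mol, is lower than that for the 4-methoxyphenyl member, 44.8 kcal/mol. The blind forecast of 1.5 kcal/mol for the gap by which the 2-furyl member would lie below the other, both barriers taken in electronic energy above the reactant at its lowest located minimum at ωB97M-V/def2-TZVP//B3LYP-D3(BJ)/def2-SVP in the gas phase, came out 0.3 kcal/mol too large, which counts as a hit. In the calculation, the barrier in electronic energy above the reactant at its lowest located minimum at ωB97M-V/def2-TZVP//B3LYP-D3(BJ)/def2-SVP in the gas phase of the 2-furyl member lies 1.2 kcal/mol below that of the 4-methoxyphenyl member.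

Now we look at each transition state. For what follows, bond orders are Wiberg bond orders in the IAO basis and charges are IAO charges, at B3LYP-D3(BJ)/def2-SVP. Where do the saddle points sit on the path? The transition state is central in both members.

At the carbon that moves, we ask about two bonds, C4-C2 and C4-N3. C4-C2 and C4-N3 are about equally far along at the transition state of the 2-furyl member, and C4-C2 and C4-N3 are about equally far along at the transition state of the 4-methoxyphenyl member. Then we turn to the ring bond N3-O7. N3-O7 is further along than C4-N3 at the transition state of the 2-furyl member, and N3-O7 is further along than C4-N3 at the transition state of the 4-methoxyphenyl member. The other ring bond on our list is C9-O8. At the transition state of the 2-furyl member, C4-N3 is less advanced than C9-O8, and at the transition state of the 4-methoxyphenyl member, C4-N3 is less advanced than C9-O8.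

Let us look past C4 for a moment: the two members are about the same in the mean share of their change in bond order that the four forming and breaking bonds have made, the charge on C2, the charge on N3, the charge on O7, the charge on C9, the charge on O8 and the synchronicity, all at the transition state. Where does the step end? The reaction energy in electronic energy between the separate, relaxed molecules of the two sides at ωB97M-V/def2-TZVP//B3LYP-D3(BJ)/def2-SVP in the gas phase for the 4-methoxyphenyl member, -35.9 kcal/mol, is higher than that for the 2-furyl member, -40.2 kcal/mol.

One atom remains, the migrating carbon C4 itself. The charge on C4 at the transition state of the 2-furyl member, 0.16 e, is more positive than that at the transition state of the 4-methoxyphenyl member, -0.02 e. Does the charge on C4 go along with the barrier here? In this pair the lower barrier in electronic energy above the reactant at its lowest located minimum at ωB97M-V/def2-TZVP//B3LYP-D3(BJ)/def2-SVP in the gas phase goes with the more positive charge on C4 at the transition state.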